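Notes on this step, groups first, from the drawing: `CC(C)/[CH:2]=[N+:1]1/CCC(=O)[N-:4]1.C[N:5]=[CH2:3]>>CC(C)[C@@H:2]1[N:1]2CCC(=O)[N:4]2[N:5](C)[CH2:3]1`. C2 carries an isopropyl group and one hydrogen, and it is double-bonded to N1, which bears the formal plus charge. N1 sits in a five-membered ring with two methylene groups, a carbonyl carbon and N4. N4, bonded to that carbonyl carbon, bears the formal minus charge. On the other molecule, N5 carries a methyl group and C3 is a methylene end, double-bonded to N5.

Reading across to the product, two bonds form: C2-C3 and N4-N5. C2-N1 drops to a single bond, and C3-N5 drops to a single bond. The formal charges on N1 and N4 are gone in the product, and C2, N1, N4, N5 and C3 make up a second ring. The step drawn here, read from left to right, is a 1,3-dipolar cycloaddition of an azomethine imine to an imine. This way round is one of two ways in which these two partners could add; calculation alone does not settle which way such partners take in an experiment.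

The saddle point and the minima on both sides were optimised at B3LYP-D3(BJ)/def2-SVP in the gas phase, and every other level below is a single point on those geometries. The transition state is endo. Open questions for later me: how high is the barrier at the geometry's own level? What does B3LYP-D3(BJ)/def2-TZVP give on those structures, and what does PBE0-D3(BJ)/def2-SVP give? How far does each number sit from the first one?

Energies are given in electronic energy at B3LYP-D3(BJ)/def2-SVP in the gas phase and a barrier is counted from the separated molecules, unless something else is named. The calculation assigns the step a 17.8 kcal/mol barrier at B3LYP-D3(BJ)/def2-SVP in the gas phase, in electronic energy, above the separated molecules. The second basis set comes next, and there the step carries a 23.4 kcal/mol barrier at B3LYP-D3(BJ)/def2-TZVP//B3LYP-D3(BJ)/def2-SVP in the gas phase, in electronic energy, above the separated molecules. Then the other functional, where the step has a 15.8 kcal/mol barrier at PBE0-D3(BJ)/def2-SVP//B3LYP-D3(BJ)/def2-SVP in the gas phase, in electronic energy, above the separated molecules.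

Now the energy between the two sides of the drawn reaction. The computed starting value is a reaction energy of -12.7 kcal/mol at B3LYP-D3(BJ)/def2-SVP in the gas phase, in electronic energy, between the separate, relaxed molecules of the two sides. With the second basis set, the step has a reaction energy of -4.1 kcal/mol at B3LYP-D3(BJ)/def2-TZVP//B3LYP-D3(BJ)/def2-SVP in the gas phase, in electronic energy, between the separate, relaxed molecules of the two sides. The other functional gives it a reaction energy of -21.4 kcal/mol at PBE0-D3(BJ)/def2-SVP//B3LYP-D3(BJ)/def2-SVP in the gas phase, in electronic energy, between the separate, relaxed molecules of the two sides.

Last, the shifts of the barrier, in the same order as above. For the basis set, with B3LYP-D3(BJ)/def2-SVP as the reference, B3LYP-D3(BJ)/def2-TZVP//B3LYP-D3(BJ)/def2-SVP gives a barrier, counted from the separated molecules, that is 5.6 kcal/mol higher, in electronic energy in the gas phase. For the other functional, with B3LYP-D3(BJ)/def2-SVP as the reference, PBE0-D3(BJ)/def2-SVP//B3LYP-D3(BJ)/def2-SVP gives a barrier, counted from the separated molecules, that is 2.0 kcal/mol lower, in electronic energy in the gas phase.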